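`[cH:3]1[cH:11][n:5][n:8][cH:6][n:9]1.CS/[CH:4]=[CH:2]/C`

Groups first, straight off the drawing. C4 carries a methylthio group and one hydrogen, C2 carries a methyl group and one hydrogen, and these two carbons share the double bond of the alkene. In the azine, C11 and C6 each carry one hydrogen and stand across the ring from each other. The step as drawn: `[cH:3]1[cH:11][n:5][n:8][cH:6][n:9]1.CS/[CH:4]=[CH:2]/C>>CS[C@H:4]1[C@@H:11]2[CH:3]=[N:9][C@@H:6]([N:8]=[N:5]2)[C@@H:2]1C`. As drawn, from left to right, this step is a Diels-Alder reaction of an azine with an alkene. The azine is a six-membered ring of three carbons and three nitrogens, with N5 and N8 adjacent and N9 between C3 and C6. The product is one bicyclic molecule: C11 and C6 are the bridgeheads, linked by three two-atom bridges, namely C3 and N9, N5 and N8, C4 and C2. Two bonds form, C11-C4 and C6-C2, which ties the sulfur-bearing carbon to C11 and the methyl-bearing carbon to C6. No connection between atoms is gone. C4-C2 drops to a single bond. C11-N5, N8-C6, C3-C11 and C6-N9 drop to single bonds. N5-N8 and C3-N9 rise to double bonds. On the product side, C4, C11, C2 and C6 are all drawn as stereocentres. Each reaction energy is taken between the separate, relaxed molecules of the two sides; electronic energies in the gas phase are used throughout; only the level of the energy changes: the geometries are those of B3LYP-D3(BJ)/def2-SVP. At B3LYP-D3(BJ)/def2-SVP this step's reaction energy is -13.4 kcal/mol; at ωB97M-V/def2-TZVP it is -16.7 kcal/mol; that is a shift of -3.3 kcal/mol. For this class (586 counted steps), shifts run from -5.1 kcal/mol to -2.7 kcal/mol in eight cases of ten, with a median of -3.8 kcal/mol; among those counted, this step lies inside that span. For a further step in this class, the estimate of the reaction energy at ωB97M-V/def2-TZVP is the value at B3LYP-D3(BJ)/def2-SVP less 3.8 kcal/mol; the margin is 1.3 kcal/mol, that span's farthest reach from its median; the margin is on the shift between the two levels alone, not on how accurate either level is. For this step the rule yields -13.4 kcal/mol less 3.8 kcal/mol, that is -17.2 kcal/mol; the value computed at ωB97M-V/def2-TZVP is -16.7 kcal/mol; the difference, 0.5 kcal/mol, is inside the margin.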